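`C=[C:4](O)[OH:6].N[CH:5]=[O:3]`

C4 carries two hydroxyl groups, one of them through O6, plus a double bond to a methylene end, and C5 carries a hydrogen, an amino group and a double bond to O3: `C=[C:4](O)[OH:6].N[CH:5]=[O:3]>>C=[C:4](O)[O:3][C@H:5](N)[OH:6]`. The steps of one class all share one pattern of changing bonds between the same elements; in this step two carbon-oxygen bonds form, a carbon-oxygen bond breaks and a carbon-oxygen double bond becomes a single bond; the members are steps that start from two molecules, taken from a public data set and computed anew. Of a structure only the changing bonds, and which of them have an atom in common, decide on membership; 10 non-hydrogen atoms is the largest member's size. One partner is an alkene with both hydroxyl groups on the same carbon, C4, and the other is formamide, with C5 as its carbonyl carbon and O3 as its carbonyl oxygen. The amino nitrogen sits directly on C5, and neither partner carries a formal charge. The C4-O6 bond breaks, and O6, still bearing its hydrogen, forms a new bond to C5. O3 forms a new bond to C4, and C5-O3 drops to a single bond. C4, O6, C5 and O3 make up a ring of four atoms at the saddle point. In the product O3 bridges C4 and C5. C4 now bears O3, its other hydroxyl group and the methylene end, while C5 bears O3, the hydroxyl oxygen O6, the amino group and a hydrogen. C5 is a stereocentre in the drawing, with one configuration given. Geometries from B3LYP-D3(BJ)/def2-SVP; on them electronic energies in the gas phase, barriers from the separated molecules. From B3LYP-D3(BJ)/def2-SVP to ωB97M-V/def2-TZVP this step's barrier goes from 65.5 kcal/mol to 67.2 kcal/mol: by +1.7 kcal/mol. The class's own record, 102 steps computed alike: a median move of +2.9 kcal/mol, eight of ten from +1.4 kcal/mol to +4.6 kcal/mol: this step lies inside that span. What carries over to a next step computed alike is the barrier at B3LYP-D3(BJ)/def2-SVP plus the class's median, with an allowance of 1.7 kcal/mol, as an estimate of the barrier at ωB97M-V/def2-TZVP: in the class itself that held for eight of ten or more of the steps. If nothing is added, this step's barrier at B3LYP-D3(BJ)/def2-SVP is 1.7 kcal/mol off the one at ωB97M-V/def2-TZVP; adding the median gives 68.4 kcal/mol and leaves 1.2 kcal/mol: within the allowance. This step is itself among the 102 steps counted.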